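Two bonds have to break in `c1ccc(CC[C@@:1]2([Cl:6])[N:4]=[N:8]2)cc1>>c1ccc(CC[C:1][Cl:6])cc1.[N:4]#[N:8]`: C1-N4 and C1-N8. As drawn, from left to right, this step is a loss of dinitrogen from a diazirine to a carbene.

The reactant `[Cl:6][C:1]1(CCc2ccccc2)[N:4]=[N:8]1` is built around a three-membered ring of one carbon atom and two nitrogen atoms. C1 is the ring carbon. N4 and N8 are the ring nitrogens, joined to each other by a double bond and each joined to C1 by a single bond. C1 carries four bonds: two to the ring nitrogens, one to the chlorine atom Cl6, and one to a methylene group of the side chain. That side chain consists of two methylene groups in a row and ends at an unsubstituted phenyl ring. N4 and N8 bear no further substituent and no hydrogen. Every atom in the drawn species is formally uncharged. No bond of the side chain or of the phenyl ring is among those that change, and Cl6-C1 is drawn as a single bond on both sides of the arrow.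

One molecule gives two. The two nitrogen atoms leave C1 as the single molecule `[N:4]#[N:8]`, in which N4-N8 rises to a triple bond. The other product is the carbene `[Cl:6][C:1]CCc1ccccc1`, in which C1 bears two substituents, Cl6 and the methylene group of the side chain.

On geometries from B3LYP-D3(BJ)/def2-SVP throughout: electronic energies in the gas phase, with barriers from the reactant at its lowest located minimum. At M06-2X/def2-TZVP this step's barrier is 38.1 kcal/mol, at ωB97M-V/def2-TZVP 35.9 kcal/mol: a move by -2.2 kcal/mol. Over 56 steps of the class, computed alike, that change has a median of -2.1 kcal/mol; its middle eight tenths run from -2.4 kcal/mol to -1.8 kcal/mol: this step lies inside that span. What to allow for on a next step of this class computed alike: 0.3 kcal/mol around the barrier at M06-2X/def2-TZVP with the class's median added, as in eight of ten or more of these steps. For this step the sum is 36.0 kcal/mol and the barrier at ωB97M-V/def2-TZVP 35.9 kcal/mol: 0.1 kcal/mol apart, within the allowance; without the median added the miss is 2.2 kcal/mol; this step is one of the 56 steps counted.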